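In `COC[CH2:9][CH2:1][Se@@:5](C)=[O:4]`, the selenium atom Se5 carries a methyl group, the doubly bonded oxygen O4 and the carbon C1, and C9, next to C1, carries the hydrogen H9 and a methoxymethyl group. The whole step as drawn is `COC[CH2:9][CH2:1][Se@@:5](C)=[O:4]>>COC[CH:9]=[CH2:1].C[Se:5][OH:4]`. The step drawn here, read from left to right, is a selenoxide syn elimination. The left side is one molecule, a selenoxide whose three-carbon chain ends in a methoxy group, with Se5 drawn in a defined configuration. The right side holds two molecules: the alkene `[CH2:1]=[CH:9]COC`, allyl methyl ether, and `C[Se:5][OH:4]`, in which selenium bears a methyl group and a hydroxyl group. The new bond on the product side is H9-O4, as H9 passes from C9 to O4. H9-C9 breaks, and C1-Se5 breaks. C9-C1 rises to a double bond, with C1 as a methylene end. Se5-O4 drops to a single bond. A reaction energy is the difference between the separate, relaxed molecules of the two sides; the comparison is of electronic energies in the gas phase; the geometries come from B3LYP-D3(BJ)/def2-SVP and stay the same at both levels. The reaction energy of this step is -2.2 kcal/mol at B3LYP/def2-SVP, 5.2 kcal/mol at B3LYP-D3(BJ)/def2-SVP, a shift of +7.4 kcal/mol; so the reaction energy changes sign with the level. For this class (99 counted steps), the median shift is +8.2 kcal/mol and eight of ten fall between +6.4 kcal/mol and +11.7 kcal/mol; this step is among those counted and lies inside that span. With a further step of this class in hand, add 8.2 kcal/mol to the value at B3LYP/def2-SVP, and the result estimates that step's reaction energy at B3LYP-D3(BJ)/def2-SVP, allowing 3.5 kcal/mol, that span's farthest reach from its median; such a margin covers the move from one level to the other and says nothing of the error left at the second. Applied to this step, the rule turns -2.2 kcal/mol into 6.0 kcal/mol (plus 8.2 kcal/mol), against 5.2 kcal/mol at B3LYP-D3(BJ)/def2-SVP, a gap of 0.8 kcal/mol, inside the margin.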